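Two bonds have to be made in `CC(=O)N[C:2](CCC/[CH:7]=[CH:8]/[CH:9]=[CH2:6])=[CH2:4]>>CC(=O)N[C@:2]12CCC[C@H:7]1[CH:8]=[CH:9][CH2:6][CH2:4]2`: C6-C4 and C7-C2. No bond is drawn as breaking completely, yet C6-C9, C8-C7 and C4-C2 each drops to a single bond, and C9-C8 rises to a double bond. The step drawn here, read from left to right, is an intramolecular Diels-Alder reaction. C2 carries the amide nitrogen, and a chain of three methylene groups links C2 to C7. The product is drawn with a six-membered ring fused to a five-membered ring. The saddle point and the minima on both sides were optimised at B3LYP-D3(BJ)/def2-SVP in the gas phase, and at that saddle point the ring fusion is cis. Every other level here is a single point on those same geometries. How high is the barrier at each level, how large is the reaction energy, and how far do the numbers differ from one level to the next? Barriers are counted from the reactant at its lowest located minimum; unless something else is named they are given in electronic energy, in the gas phase, at B3LYP-D3(BJ)/def2-SVP.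

The geometry's own level yields a 23.5 kcal/mol barrier in electronic energy above the reactant at its lowest located minimum at B3LYP-D3(BJ)/def2-SVP in the gas phase. The single points open with a 29.8 kcal/mol barrier in electronic energy above the reactant at its lowest located minimum at B3LYP/6-31G(d)//B3LYP-D3(BJ)/def2-SVP in the gas phase. Next in the series stands a 23.0 kcal/mol barrier in electronic energy above the reactant at its lowest located minimum at B3LYP-D3(BJ)/6-31G(d)//B3LYP-D3(BJ)/def2-SVP in the gas phase. A change of functional on that basis set brings a 25.8 kcal/mol barrier in electronic energy above the reactant at its lowest located minimum at M06-2X/6-31G(d)//B3LYP-D3(BJ)/def2-SVP in the gas phase. Another functional, on the basis set of the optimisation, provides a 21.1 kcal/mol barrier in electronic energy above the reactant at its lowest located minimum at PBE0-D3(BJ)/def2-SVP//B3LYP-D3(BJ)/def2-SVP in the gas phase. The series closes with a 28.9 kcal/mol barrier in electronic energy above the reactant at its lowest located minimum at ωB97X-D/6-311+G(d,p)//B3LYP-D3(BJ)/def2-SVP in the gas phase.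

Now the reaction energies, level by level and in the same order. The optimisation level yields a -32.6 kcal/mol reaction energy in electronic energy between the separate, relaxed molecules of the two sides at B3LYP-D3(BJ)/def2-SVP in the gas phase. The first single point comes with a -27.6 kcal/mol reaction energy in electronic energy between the separate, relaxed molecules of the two sides at B3LYP/6-31G(d)//B3LYP-D3(BJ)/def2-SVP in the gas phase, and the second with a -33.2 kcal/mol reaction energy in electronic energy between the separate, relaxed molecules of the two sides at B3LYP-D3(BJ)/6-31G(d)//B3LYP-D3(BJ)/def2-SVP in the gas phase. The third has a -39.2 kcal/mol reaction energy in electronic energy between the separate, relaxed molecules of the two sides at M06-2X/6-31G(d)//B3LYP-D3(BJ)/def2-SVP in the gas phase. The fourth has a -43.2 kcal/mol reaction energy in electronic energy between the separate, relaxed molecules of the two sides at PBE0-D3(BJ)/def2-SVP//B3LYP-D3(BJ)/def2-SVP in the gas phase, and the fifth a -38.3 kcal/mol reaction energy in electronic energy between the separate, relaxed molecules of the two sides at ωB97X-D/6-311+G(d,p)//B3LYP-D3(BJ)/def2-SVP in the gas phase.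

How large is each shift of the barrier against the level of the geometry? The five single points can now be set beside that level one at a time. Going from B3LYP-D3(BJ)/def2-SVP to B3LYP/6-31G(d)//B3LYP-D3(BJ)/def2-SVP, in electronic energy in the gas phase, raises the barrier, counted from the reactant at its lowest located minimum, by 6.3 kcal/mol. Next, going from B3LYP-D3(BJ)/def2-SVP to B3LYP-D3(BJ)/6-31G(d)//B3LYP-D3(BJ)/def2-SVP, in electronic energy in the gas phase, moves the barrier, counted from the reactant at its lowest located minimum, by 0.5 kcal/mol, which counts as about the same. For the third single point, going from B3LYP-D3(BJ)/def2-SVP to M06-2X/6-31G(d)//B3LYP-D3(BJ)/def2-SVP, in electronic energy in the gas phase, raises the barrier, counted from the reactant at its lowest located minimum, by 2.3 kcal/mol. For the fourth, going from B3LYP-D3(BJ)/def2-SVP to PBE0-D3(BJ)/def2-SVP//B3LYP-D3(BJ)/def2-SVP, in electronic energy in the gas phase, lowers the barrier, counted from the reactant at its lowest located minimum, by 2.4 kcal/mol. For the fifth, going from B3LYP-D3(BJ)/def2-SVP to ωB97X-D/6-311+G(d,p)//B3LYP-D3(BJ)/def2-SVP, in electronic energy in the gas phase, raises the barrier, counted from the reactant at its lowest located minimum, by 5.5 kcal/mol.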